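The 4-fluorophenyl member: `Fc1ccc([C:3]2=[C:10](Cl)[C:7](=[O:1])[C:6](=[O:9])[O:5]2)cc1>>[O+:9]#[C-:6].Fc1ccc([C:3](=[O:5])[C:10](Cl)=[C:7]=[O:1])cc1`

The methoxy member: `CO[C:3]1=[C:10](Cl)[C:7](=[O:1])[C:6](=[O:9])[O:5]1>>CO[C:3]([C:10](Cl)=[C:7]=[O:1])=[O:5].[C-:6]#[O+:9]`

Taken from left to right as drawn, the one reaction is a loss of carbon monoxide from a furan-2,3-dione to an alpha-oxoketene and so is the other.

Both left-hand sides hold one molecule, a five-membered ring of C3, C10, C7, C6 and O5, with a double bond between C3 and C10, a chlorine atom on C10, and the carbonyl oxygens O1 on C7 and O9 on C6. Both right-hand sides hold two molecules: carbon monoxide, made up of C6 and O9, and an open chain in which O5 is a carbonyl oxygen on C3, and C3 is bonded to C10 and C10 to C7. In both reactions O5-C6 breaks and C6-C7 breaks, and the ring is open. The right-hand side has no bond between atoms that are unbonded on the left-hand side; what it has in their place are multiple bonds. O5-C3 rises to a double bond, C7-C10 rises to a double bond and C6-O9 rises to a triple bond, while C10-C3 drops to a single bond.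

The changed group stands on C3, an atom whose bonds change, on each side of each reaction. In the 4-fluorophenyl member it is a 4-fluorophenyl group, bonded to C3 through a ring carbon, with the fluorine para to that carbon. In the methoxy member it is a methoxy group, bonded to C3 through its oxygen.

The four reaction energies are computed at B3LYP-D3(BJ)/def2-SVP for the gas phase; one definition serves both members: right-hand side less left-hand side, taken between the separate, relaxed molecules of the two sides; reaction energies are ranked with their signs, the more negative being the lower, and not ranked at 1.0 kcal/mol or less apart; structures are not part of the comparison: reactants and products are those of B3LYP-D3(BJ)/def2-SVP, and so are the harmonic frequencies; the conditions behind a free energy are an ideal gas at 1 atm for each molecule, and 298.15 K; both reactions split one molecule into two; the entropy gained with the new free motion enters only the free energy, with a minus sign.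

The 4-fluorophenyl member's reaction energy in electronic energy amounts to 29.0 kcal/mol, the methoxy member's to 12.9 kcal/mol; the difference comes to 16.1 kcal/mol, and the lower value belongs to the methoxy member.

The reaction energies in free energy are 13.3 kcal/mol (the 4-fluorophenyl member) and -2.2 kcal/mol (the methoxy member): a difference of 15.5 kcal/mol, and the methoxy member lies lower.

The methoxy member's reaction energy less the 4-fluorophenyl member's equals the energy of an exchange on paper, in which the methoxy member's reaction runs forwards and the 4-fluorophenyl member's backwards.

The shifts from electronic energy to free energy are -15.7 kcal/mol (the 4-fluorophenyl member) and -15.1 kcal/mol (the methoxy member); that takes the difference from -16.1 kcal/mol to -15.5 kcal/mol: a change of 0.6 kcal/mol.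

For this class the count runs over 341 pairs, which draw on 235 reactions: by size, reaction energies shift by 15.7 kcal/mol in the median and differences change by 0.3 kcal/mol; eight in ten differences change by no more than 0.6 kcal/mol; a lower member is named in electronic energy in 196 pairs; in free energy that member stays lower in 188, gives way in none, and the call is too close in 8; that count includes this pair.

For one more pair from the class, the difference in electronic energy is kept as the estimate in free energy, with 0.6 kcal/mol either way covering eight cases out of ten; in 188 of the 196 ranked pairs the lower member stays the same; single reaction energies are shifted at least twice as much, 15.7 kcal/mol against 0.3 kcal/mol in the median; the counts compare one setting with the other and give no verdict on the harmonic treatment.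

This pair: a change of 0.6 kcal/mol in the difference, within the 0.6 kcal/mol that covers eight pairs in ten; the methoxy member stays the lower member, in electronic energy and in free energy.

How often such an estimate holds was counted on some computed cases of the class; for further cases it may hold less often.

The electronic reaction energies are better taken from ωB97M-V/def2-TZVP, which on the same geometries gives +20.5 kcal/mol for the 4-fluorophenyl member and +6.2 kcal/mol for the methoxy member.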